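Look at what sits on the reacting atoms. In the alkyne `C[C:9]#[CH:8]`, C9 carries a methyl group and C8 carries one hydrogen. The boron compound `C1CO[BH:1]O1` is a five-membered ring of boron, two oxygens and two carbons. Its boron, B1, sits between the two ring oxygens and holds H1.

The step as drawn is `C[C:9]#[CH:8].C1CO[BH:1]O1>>C[C:9](=[CH2:8])[B:1]1OCCO1`. The bond C9-B1 forms, the bond C8-H1 forms, and B1-H1 breaks. So boron ends up on the methyl-bearing carbon and H1 on the end carbon, with C9-C8 drawn double in the product.

As drawn, from left to right, this step is a hydroboration of an alkyne by a free monomeric borane, boron and hydrogen adding to one side over four centres.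

For a chemist planning this, the open questions are plain. How high is the climb to the saddle point? Does that height stay put when the kind of energy changes? What do other methods give on the same structures, and what does a solvent model do? Where does the path end?

The setting, unless another is named: electronic energy, ωB97M-V/def2-TZVP//B3LYP-D3(BJ)/def2-SVP, the gas phase, with a barrier measured from the separated molecules. The calculation finds a 34.3 kcal/mol barrier at ωB97M-V/def2-TZVP//B3LYP-D3(BJ)/def2-SVP in the gas phase, in electronic energy, above the separated molecules. That is the bare number, and I want to walk it through the corrections. The first correction gives a 34.6 kcal/mol barrier at ωB97M-V/def2-TZVP//B3LYP-D3(BJ)/def2-SVP in the gas phase, in electronic energy with zero-point energy, above the separated molecules. Next comes a 33.9 kcal/mol barrier at ωB97M-V/def2-TZVP//B3LYP-D3(BJ)/def2-SVP in the gas phase, in enthalpy, above the separated molecules. The following rung gives a 45.7 kcal/mol barrier at ωB97M-V/def2-TZVP//B3LYP-D3(BJ)/def2-SVP in the gas phase, in free energy (harmonic, 1 atm), above the separated molecules.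

The treatment of low modes after Grimme gives each vibration an entropy between that of a harmonic oscillator and that of a free rotor, closer to the rotor the softer the vibration, while zero-point energy and enthalpy stay harmonic. With that treatment the step stands at a 45.5 kcal/mol barrier at ωB97M-V/def2-TZVP//B3LYP-D3(BJ)/def2-SVP in the gas phase, in free energy (low modes after Grimme, 1 atm), above the separated molecules. The last switch is the standard state, which gives a 43.8 kcal/mol barrier at ωB97M-V/def2-TZVP//B3LYP-D3(BJ)/def2-SVP in the gas phase, in free energy (harmonic, 1 M), above the separated molecules. Both switches at once give a 43.7 kcal/mol barrier at ωB97M-V/def2-TZVP//B3LYP-D3(BJ)/def2-SVP in the gas phase, in free energy (low modes after Grimme, 1 M), above the separated molecules.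

Now keep those structures and change the method. One set of structures, the saddle point and the minima on both sides as optimised at B3LYP-D3(BJ)/def2-SVP, gives a barrier in electronic energy above the separated molecules in the gas phase of 31.6 kcal/mol at B3LYP-D3(BJ)/def2-SVP, 37.2 kcal/mol at B3LYP-D3(BJ)/def2-TZVP, 29.4 kcal/mol at PBE0-D3(BJ)/def2-TZVP, 34.3 kcal/mol at ωB97X-D/6-311+G(d,p) and 34.3 kcal/mol at ωB97M-V/def2-TZVP. How far does each method sit from the one that made the geometries? With B3LYP-D3(BJ)/def2-SVP as the reference, B3LYP-D3(BJ)/def2-TZVP//B3LYP-D3(BJ)/def2-SVP gives a barrier, counted from the separated molecules, that is 5.6 kcal/mol higher, in electronic energy in the gas phase. Then, with B3LYP-D3(BJ)/def2-SVP as the reference, PBE0-D3(BJ)/def2-TZVP//B3LYP-D3(BJ)/def2-SVP gives a barrier, counted from the separated molecules, that is 2.2 kcal/mol lower, in electronic energy in the gas phase. Last, with B3LYP-D3(BJ)/def2-SVP as the reference, ωB97X-D/6-311+G(d,p)//B3LYP-D3(BJ)/def2-SVP gives a barrier, counted from the separated molecules, that is 2.7 kcal/mol higher, in electronic energy in the gas phase.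

What about a solvent model? Two solvents were tried, each with two continuum models. For the first solvent, at B3LYP-D3(BJ)/def2-SVP, in electronic energy, a conductor-like polarizable continuum model of acetonitrile in place of the gas phase moves the barrier, counted from the separated molecules, by 0.1 kcal/mol: the two values count as about the same. Its second model tells the same way: at B3LYP-D3(BJ)/def2-SVP, in electronic energy, the SMD (solvation model based on density) continuum model of acetonitrile in place of the gas phase moves the barrier, counted from the separated molecules, by 0.4 kcal/mol: the two values count as about the same. For the other solvent, at B3LYP-D3(BJ)/def2-SVP, in electronic energy, a conductor-like polarizable continuum model of toluene in place of the gas phase moves the barrier, counted from the separated molecules, by 0.1 kcal/mol: the two values count as about the same. Its second model completes the set: at B3LYP-D3(BJ)/def2-SVP, in electronic energy, the SMD (solvation model based on density) continuum model of toluene in place of the gas phase moves the barrier, counted from the separated molecules, by 0.1 kcal/mol: the two values count as about the same.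

Where does the step lead? The path ends with a -42.4 kcal/mol reaction energy at ωB97M-V/def2-TZVP//B3LYP-D3(BJ)/def2-SVP in the gas phase, in electronic energy, between the minima at the two ends of the path. The same path also carries a -44.2 kcal/mol reaction energy at B3LYP-D3(BJ)/def2-SVP in the gas phase, in electronic energy, between the minima at the two ends of the path.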